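In `CC(=O)/[CH:1]=[CH:9]/[CH:7]=[CH2:5]` the reacting end C1 carries an acetyl group, and C5 at the other end of the chain is an unsubstituted methylene. In `c1coc([CH:3]=[O:8])n1` the aldehyde carbon C3 is bound directly to an oxazole ring, and O8 is the aldehyde oxygen. The step as drawn is `CC(=O)/[CH:1]=[CH:9]/[CH:7]=[CH2:5].c1coc([CH:3]=[O:8])n1>>CC(=O)[C@H:1]1[CH:9]=[CH:7][CH2:5][O:8][C@H:3]1c1ncco1`. C1-C3 and C5-O8 form, closing a six-membered ring that holds O8. C9-C7 rises to a double bond, while C1-C9 and C7-C5 drop to single bonds, and C3-O8 drops to a single bond.

The step drawn here, read from left to right, is a hetero-Diels-Alder reaction of a diene with a heterodienophile.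

The forecaster reasoned that the acetyl group withdraws electron density from the diene, and that the aldehyde is itself electron-poor. The oxazole ring should withdraw only mildly. It reasoned that neither partner was well matched to the other. The enone conjugation at C1 should be lost on bond formation, and that loss should cost energy. The forecaster concluded that the barrier would stand distinctly above that of an all-carbon cycloaddition. The forecaster argued that exchanging the carbonyl pi bond and one alkene pi bond for two sigma bonds would be favorable. It expected the lost conjugation and a weak new carbon-oxygen bond to trim that gain.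

For what follows, energies are given in electronic energy at ωB97M-V/def2-TZVP//B3LYP-D3(BJ)/def2-SVP in the gas phase and a barrier is counted from the separated molecules, unless something else is named. The calculation places the saddle point at a barrier of 22.1 kcal/mol in electronic energy above the separated molecules at ωB97M-V/def2-TZVP//B3LYP-D3(BJ)/def2-SVP in the gas phase. On the height of that saddle point, the blind forecast of 27.0 kcal/mol for the barrier in electronic energy above the separated molecules at ωB97M-V/def2-TZVP//B3LYP-D3(BJ)/def2-SVP in the gas phase came out 4.9 kcal/mol too high.

This is one number from a ladder of energy kinds. The next rung is a barrier of 23.9 kcal/mol in electronic energy with zero-point energy above the separated molecules at ωB97M-V/def2-TZVP//B3LYP-D3(BJ)/def2-SVP in the gas phase. Enthalpy comes next, with a barrier of 23.1 kcal/mol in enthalpy above the separated molecules at ωB97M-V/def2-TZVP//B3LYP-D3(BJ)/def2-SVP in the gas phase. The free energy comes as a barrier of 37.4 kcal/mol in free energy (harmonic, 1 atm) above the separated molecules at ωB97M-V/def2-TZVP//B3LYP-D3(BJ)/def2-SVP in the gas phase. The low modes after Grimme give a barrier of 38.2 kcal/mol in free energy (low modes after Grimme, 1 atm) above the separated molecules at ωB97M-V/def2-TZVP//B3LYP-D3(BJ)/def2-SVP in the gas phase. For dissolved species, the standard state of a free energy is the fixed reference concentration at which each species is counted. On that footing the calculation gives a barrier of 35.5 kcal/mol in free energy (harmonic, 1 M) above the separated molecules at ωB97M-V/def2-TZVP//B3LYP-D3(BJ)/def2-SVP in the gas phase. Beside it stands a barrier of 36.3 kcal/mol in free energy (low modes after Grimme, 1 M) above the separated molecules at ωB97M-V/def2-TZVP//B3LYP-D3(BJ)/def2-SVP in the gas phase.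

The level of theory is a separate choice. Side by side, keeping the structures of the saddle point and of the minima on both sides as B3LYP-D3(BJ)/def2-SVP gave them, the barrier in electronic energy above the separated molecules in the gas phase is 16.1 kcal/mol at B3LYP-D3(BJ)/def2-SVP, 26.7 kcal/mol at B3LYP/6-31G(d), 22.8 kcal/mol at ωB97X-D/6-311+G(d,p), 20.0 kcal/mol at ωB97X-D/def2-SVP and 22.1 kcal/mol at ωB97M-V/def2-TZVP. Each of the other levels can also be set against the level of the geometry. Going from B3LYP-D3(BJ)/def2-SVP to B3LYP/6-31G(d)//B3LYP-D3(BJ)/def2-SVP, in electronic energy in the gas phase, raises the barrier, counted from the separated molecules, by 10.6 kcal/mol. Going from B3LYP-D3(BJ)/def2-SVP to ωB97X-D/def2-SVP//B3LYP-D3(BJ)/def2-SVP, in electronic energy in the gas phase, raises the barrier, counted from the separated molecules, by 3.9 kcal/mol. Going from B3LYP-D3(BJ)/def2-SVP to ωB97X-D/6-311+G(d,p)//B3LYP-D3(BJ)/def2-SVP, in electronic energy in the gas phase, raises the barrier, counted from the separated molecules, by 6.7 kcal/mol.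

Continuum solvent models enter last. At B3LYP-D3(BJ)/def2-SVP, in electronic energy, a conductor-like polarizable continuum model of acetonitrile in place of the gas phase raises the barrier, counted from the separated molecules, by 1.5 kcal/mol. At B3LYP-D3(BJ)/def2-SVP, in electronic energy, a conductor-like polarizable continuum model of toluene in place of the gas phase moves the barrier, counted from the separated molecules, by 0.9 kcal/mol: the two values count as about the same. At B3LYP-D3(BJ)/def2-SVP, in electronic energy, the SMD (solvation model based on density) continuum model of toluene in place of the gas phase raises the barrier, counted from the separated molecules, by 1.2 kcal/mol.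

The path ends with a -18.8 kcal/mol reaction energy in electronic energy between the minima at the two ends of the path at ωB97M-V/def2-TZVP//B3LYP-D3(BJ)/def2-SVP in the gas phase. The optimisation level returns a -13.7 kcal/mol reaction energy in electronic energy between the minima at the two ends of the path at B3LYP-D3(BJ)/def2-SVP in the gas phase. The relaxed partners show a -24.7 kcal/mol reaction energy in electronic energy between the separate, relaxed molecules of the two sides at ωB97M-V/def2-TZVP//B3LYP-D3(BJ)/def2-SVP in the gas phase. The blind forecast of -18.0 kcal/mol for the reaction energy in electronic energy between the separate, relaxed molecules of the two sides at ωB97M-V/def2-TZVP//B3LYP-D3(BJ)/def2-SVP in the gas phase came out 6.7 kcal/mol too high.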